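`C[C:8]1=[CH:4][CH2:6][S:3](=O)(=O)[CH2:2][CH:7]=[C:9]1c1ccccc1Cl`

What is the barrier of this step in two kinds of calculation on one set of geometries, where does it stand among the steps of its class, and what does that give for a next step of that class? The sulfonyl sulfur S3 carries two oxygen atoms and is flanked by two methylene carbons, C2 and C6, in a seven-membered ring. Next to C2 stands C7, which bears one hydrogen and is double-bonded to C9; C9 carries an aryl ring with a chlorine atom on the carbon ortho to the point of attachment. Next to C6 stands C4, which bears one hydrogen and is double-bonded to C8; C8 carries a methyl group. C8 and C9 are joined by a single bond, which closes the ring. The reaction as drawn is `C[C:8]1=[CH:4][CH2:6][S:3](=O)(=O)[CH2:2][CH:7]=[C:9]1c1ccccc1Cl>>C/[C:8]([CH:4]=[CH2:6])=[C:9](\c1ccccc1Cl)[CH:7]=[CH2:2].O=[S:3]=O`. The step drawn here, read from left to right, is a cheletropic loss of sulfur dioxide from a 2,7-dihydrothiepine 1,1-dioxide to a hexa-1,3,5-triene whose middle double bond is cis along the chain. In the triene that forms, the chain runs cis through the middle double bond, so the two other groups on that bond, one of them a methyl group, stand cis to each other; whether the bond is labelled E or Z depends only on the priority ranks of its groups. Two bonds break, C6-S3 and C2-S3, and S3 departs with its two oxygen atoms as sulfur dioxide. C6-C4 rises to a double bond, C7-C2 rises to a double bond, and C8-C9 rises to a double bond. C4-C8 drops to a single bond, and C9-C7 drops to a single bond. The ring is gone, and C2 and C6 are now the methylene ends of an open carbon chain. Geometries from B3LYP-D3(BJ)/def2-SVP; on them electronic energies in the gas phase, barriers from the reactant at its lowest located minimum. This step's barrier is 22.6 kcal/mol at B3LYP-D3(BJ)/def2-SVP and 39.5 kcal/mol at ωB97M-V/def2-TZVP: it moves by +16.9 kcal/mol. The moves of 137 steps computed alike in its class have the median +16.9 kcal/mol; eight of ten are found in the span from +16.2 kcal/mol to +17.3 kcal/mol: this step lies inside that span. The ωB97M-V/def2-TZVP barrier of a next step computed alike is estimated from its B3LYP-D3(BJ)/def2-SVP barrier by adding the class's median, and 0.7 kcal/mol is the allowance: the sum lay that near in eight of ten or more of the steps counted. Before anything is added, this step's two barriers stand 16.9 kcal/mol apart; adding the median gives 39.5 kcal/mol and leaves 0.0 kcal/mol: within the allowance. This step belongs to the 137 steps counted.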